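Which groups sit at the reacting atoms of `CC[C@H]1[C@H]([N+](=O)[O-])[C@H:2]2[C:4](=O)[O:8][C@@H:3]1[CH:6]=[CH:5]2`? C2 carries a hydrogen, the carbonyl carbon C4 and the ring carbon that bears the nitro group. C3 carries a hydrogen, the ring oxygen O8 and the ring carbon that bears the ethyl group. The nitro-bearing and ethyl-bearing carbons are bonded to each other.

What does the step do to this molecule? As drawn, it reads `CC[C@H]1[C@H]([N+](=O)[O-])[C@H:2]2[C:4](=O)[O:8][C@@H:3]1[CH:6]=[CH:5]2>>O=[C:4]=[O:8].CC[C@H]1[C@H]([N+](=O)[O-])[CH:2]=[CH:5][CH:6]=[CH:3]1`. As drawn, from left to right, this step is a retro-Diels-Alder loss of carbon dioxide from the bicyclic adduct of a 2-pyrone and an alkene.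

How is the bicycle built? Three two-atom bridges join C2 and C3: C4 and O8, the alkene carbons C5 and C6, and the two substituted carbons.

Which bonds change in the bridge that leaves? C2-C4 breaks and C3-O8 breaks. O8-C4 rises to a double bond, and C4 leaves with O8 and its carbonyl oxygen as `O=C=O`.

What is new in the ring that stays? In `CC[C@@H]1[CH:3]=[CH:6][CH:5]=[CH:2][C@H]1[N+](=O)[O-]`, C2-C5 rises to a double bond, C6-C3 rises to a double bond, and C5-C6 drops to a single bond. C2 and C3 now each bear one hydrogen and one substituted ring carbon.

Both barriers are electronic energies in the gas phase, counted from the reactant at its lowest located minimum, on geometries from B3LYP-D3(BJ)/def2-SVP. 31.0 kcal/mol at B3LYP-D3(BJ)/def2-SVP, 27.9 kcal/mol at B3LYP-D3(BJ)/def2-TZVP: this step's barrier moves by -3.1 kcal/mol between the two. Of its class 244 steps are computed alike: for them that move has a median of -2.4 kcal/mol, and eight of ten lie between -3.0 kcal/mol and -1.9 kcal/mol: this step lies under the lower end of that span. For a next step computed alike expect the barrier at B3LYP-D3(BJ)/def2-TZVP within 0.6 kcal/mol of its barrier at B3LYP-D3(BJ)/def2-SVP plus the class's median: of the steps counted, eight of ten or more bear that out. Taken as it is, this step's barrier at B3LYP-D3(BJ)/def2-SVP misses the one at B3LYP-D3(BJ)/def2-TZVP by 3.1 kcal/mol; with the median added the sum reads 28.6 kcal/mol and misses by 0.7 kcal/mol: outside the allowance. None of the 244 steps counted is this step. This step's barrier is better taken from ωB97M-V/def2-TZVP, which on the same geometries gives 38.0 kcal/mol.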